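Let us put two reactions on the board, the first reaction, `[H][H].NNN=[C:6]=[O:7]>>NN/N=[CH:6]/[OH:7]`, and the second reaction, `C=C[CH:5]=[CH2:1].C=[CH:3][O:10]N>>C=C[CH:5]([CH2:1][O:10]N)[CH:3]=C`. Which stands with the higher barrier, the addition of a hydrogen molecule across the isocyanate group or the insertion of a butadiene double bond into the vinyl carbon-oxygen bond, and what happens to the gap between them on the way from electronic energy to free energy?

We start on the left of the first reaction. There stands the hydrogen molecule, `[H][H]`, held by one bond. Beside it we have `NNN=[C:6]=[O:7]`, a chain of three nitrogen atoms: an amino group, then a nitrogen bearing one hydrogen, then the nitrogen of the isocyanate group. C6 is the central carbon of that group, with a double bond to that nitrogen and a double bond to O7. O7 carries nothing else.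

Now we walk through the bonds. Ha-Hb breaks. C6-Hb forms, and O7-Ha forms in the same step. C6-O7 drops to a single bond. The reacting atoms form a ring of four atoms at the transition state: C6, O7, Ha and Hb.

On the right we read `NN/N=[CH:6]/[OH:7]`. C6 now carries a hydrogen atom and a hydroxyl group, and the cumulated pair of double bonds is gone. The nitrogen-carbon double bond stands on both sides of the drawing, and the chain of three nitrogen atoms comes through as drawn.

Let us turn to the second reaction. On its left stands butadiene, `C=C[CH:5]=[CH2:1]`, where C1 is a methylene end and C5 is its neighbour in the double bond; the diene's other double bond lies on the far side of C5. Its partner is `C=[CH:3][O:10]N`, a vinyl group on O10, with C3 as the vinyl carbon that holds O10, and an amino group on the other side of O10.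

Here O10-C3 breaks. C3-C5 forms, and O10-C1 forms in the same step. C5-C1 drops to a single bond. Again the reacting atoms form a ring of four atoms at the transition state, this time C1, C5, C3 and O10.

The right side is `C=C[CH:5]([CH2:1][O:10]N)[CH:3]=C`. C5 is now a carbon with one hydrogen atom and three carbon neighbours: the vinyl group it had all along, the vinyl group that arrives with C3, and C1. C1 is a methylene carbon between C5 and O10. The vinyl group has moved from O10 to C5, and O10 with its amino group has moved onto C1. Left and right each hold one carbon-oxygen bond, but a different one: O10 leaves C3 for C1. The oxygen-nitrogen bond stands on both sides of the drawing. We count three carbon-carbon double bonds on the left and two on the right.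

Now we lay the two drawings next to each other. In each, two bonds form, one breaks, and one drawn double bond drops to a single bond. In each, the nitrogen atoms stand outside the reacting ring, with their drawn bonds unchanged. The drawings part at the atoms themselves. The bond that breaks in the first reaction joins two hydrogen atoms, and the bond that breaks in the second reaction joins a carbon and an oxygen. The double bond that gives way joins carbon to oxygen in the first reaction and carbon to carbon in the second. The new bonds of the first reaction are a carbon-hydrogen and an oxygen-hydrogen bond, and those of the second reaction are a carbon-carbon and a carbon-oxygen bond.

Side by side on the board, one or more of the bonds that form or break in the first reaction end at a hydrogen atom, in the second reaction none does; both start from two molecules and end as one; the two are paired because their electronic barriers lie within 5.0 kcal/mol, their heavy atoms within three, they share no molecule and are not of one class.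

Each barrier is counted from the separated molecules; all stand at ωB97M-V/def2-TZVP on geometries from B3LYP-D3(BJ)/def2-SVP in the gas phase. Zero-point and thermal terms come from a frequency calculation at B3LYP-D3(BJ)/def2-SVP, at 298.15 K.

From electronic energy to free energy, the first reaction's barrier in kcal/mol reads 64.2 (electronic energy), 65.9 (zero-point energy added), 64.2 (enthalpy), 73.0 (free energy, harmonic, 1 atm), 71.0 (free energy, low modes after Grimme, 1 M).

The second reaction's barrier in kcal/mol: electronic energy 69.2; with zero-point energy 69.0; enthalpy 68.3; free energy (harmonic, 1 atm) 80.8; free energy (low modes after Grimme, 1 M) 79.1.

At 298.15 K a move of the standard state from 1 atm to 1 M takes 1.9 kcal/mol (RT ln 24.46) off both free-energy barriers: two molecules become one saddle point in each reaction. The low modes' treatment after Grimme moves the first reaction's barrier by -0.1 and the second's by +0.2 kcal/mol in the last step, apart from the standard state.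

In electronic energy the second reaction's barrier is the higher by 5.0 kcal/mol, in free energy (low modes after Grimme, 1 M) by 8.1 kcal/mol: the gap has grown by 3.1 kcal/mol. Zero-point energy gives +1.9, the step to enthalpy -1.0, the step to free energy -3.7 and the last step -0.3 kcal/mol to the first reaction's barrier less the second's; a plus raises the first reaction's barrier against the second's. The largest of the four parts is that of the step to free energy; in 42 of every 100 pairs of this kind (a hydrogen at the changing bonds in one reaction alone; both from two molecules to one) chosen as this one is, computed alike, in which one step leads at all, the same step leads; the step to free energy and zero-point energy pull against each other. Going from enthalpy to free energy (harmonic, 1 atm) moves the second reaction's barrier by +12.5 and the first reaction's by +8.8 kcal/mol: the second reaction's step is the higher by 3.7 kcal/mol. Of the first reaction's step of +8.8 kcal/mol from enthalpy to free energy (harmonic, 1 atm), translation gives +8.4, rotation +0.9, the vibrations -0.5 kcal/mol. The second reaction's step from enthalpy to free energy (harmonic, 1 atm), +12.5 kcal/mol, by its parts: +10.7 from translation, +5.2 from rotation, -3.4 kcal/mol from vibrations. The gap between the two steps comes from the motion of whole molecules (translation and rotation), 6.6 kcal/mol; 2.9 kcal/mol of it is taken back by the vibrations; in 82 of 100 pairs of this kind in which this step leads the larger of the two differences comes from the motion of whole molecules. In this pair the two zero-point steps stand the other way round; in 67 of 100 pairs of this kind the zero-point step is the lower where a hydrogen is among the atoms whose bonds form or break; this share is counted over all pairs of the kind, and asks only which zero-point step is the lower.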